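The bonds to make and break, read by their labels from `Cl[C:5]#[N+:4][O-:1].[CH2:3]=[S:2]>>Cl[C:5]1=[N:4][O:1][CH2:3][S:2]1`, are these: C5-S2 and O1-C3 form, and no pair of bonded atoms parts completely.

The step drawn here, read from left to right, is a 1,3-dipolar cycloaddition of a nitrile oxide to a thiocarbonyl group.

What stands on the left? The nitrile oxide `[O-:1][N+:4]#[C:5]Cl` is a chain of O1, N4 and C5, with a chlorine atom on C5. N4 bears a positive formal charge, O1 a negative one, and C5-N4 is a triple bond. The thiocarbonyl compound `[CH2:3]=[S:2]`, thioformaldehyde, has a double bond S2-C3, and C3 carries two hydrogens.

What stands on the right? One molecule, `Cl[C:5]1=[N:4][O:1][CH2:3][S:2]1`, a ring of five atoms in the sequence C5, N4, O1, C3, S2, with no formal charge on any atom.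

What has become of the multiple bonds? As drawn on this side, C5-N4 is a double bond and S2-C3 is a single bond.

Throughout this class two molecules become one; the two reaction energies told here are taken between the separate, relaxed molecules of the two sides, as the product side's energy less the reactant side's; a single level serves throughout, B3LYP-D3(BJ)/def2-SVP in the gas phase, for geometries and harmonic frequencies too. In electronic energy the reaction energy is -50.8 kcal/mol, with zero-point energy -46.5 kcal/mol: this step's correction comes to +4.3 kcal/mol. The correction is a change in zero-point energy, the energy that every vibration keeps even at absolute zero: where two molecules join, part of their translation and rotation turns into new vibrations, which add to the product side's zero-point energy. For the 22,029 computed steps of whatever class in which two molecules become one, the largest with 28 non-hydrogen atoms, +4.5 kcal/mol is the median correction, and from +3.4 kcal/mol to +5.6 kcal/mol lie four in five; a step of an unknown class can go by this: add 4.5 kcal/mol to its electronic reaction energy, give or take 1.1 kcal/mol. That margin comes from the classes counted, most of them cycloadditions, and holds less often outside them. In this class by itself 71 steps are counted: a median correction of +3.1 kcal/mol, with four in five from +2.5 kcal/mol to +4.1 kcal/mol; this step's own correction lies over that range. The reaction energy with zero-point energy of a further step of this class is estimated by its electronic reaction energy plus 3.1 kcal/mol, the margin being 1.0 kcal/mol (how far that range reaches from its median); both margins are on the correction between the two kinds of energy, neither on the level's own error. The coarser rule, worked on this step, gives -46.3 kcal/mol where the calculation has -46.5 kcal/mol: 0.2 kcal/mol apart, inside the coarser rule's margin of 1.1 kcal/mol. With the class known, -50.8 kcal/mol plus 3.1 kcal/mol comes to -47.7 kcal/mol, which leaves 1.2 kcal/mol to the computed -46.5 kcal/mol, outside the class's margin of 1.0 kcal/mol; here the coarser rule comes nearer. With the geometries unchanged, a better level, ωB97M-V/def2-TZVP, gives this step an electronic reaction energy of -59.0 kcal/mol.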